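How high is the barrier for this step? Here is the drawing. `Cc1cc([C:3](CSc2nnnn2C2CC2)=[O:1])c(C)n1C1CC1.[RuH:5]<-1<-2<-3<-4<-56(<-[cH]7[cH]5[cH]4[cH]3[cH]2[cH]17)<-[NH2:4]CC[N]6S(C)(=O)=O>>Cc1cc([C@H:3](CSc2nnnn2C2CC2)[OH:1])c(C)n1C1CC1.[Ru:5]1<-2<-3<-4<-5<-6(<-[cH]7[cH]2[cH]3[cH]4[cH]6[cH]57)[N](S(=O)(=O)C)CC[NH:4]1`

The step is the reduction of a carbonyl group by a ruthenium hydride and the amine bound beside it. An arrow in the drawing shows a ligand atom that lends electrons to the metal, and neighbouring carbons with arrows are held side-on as one unit. The ligands on Ru5 at the start include benzene and a mesylated ethylenediamine, with H5 on the metal and H4 on the amine nitrogen N4. The coordinates and energies were computed with OrbMol v2 (a neural network potential). As drawn, C3-H5 and O1-H4 form, and Ru5-H5 and N4-H4 break. The atoms in play make a ring of six: Ru5, H5, C3, O1, H4 and N4. C3 sits between a pyrrole ring carrying two methyl groups and a methylene that leads through sulfur to a tetrazole, and each of those rings carries a cyclopropyl group on nitrogen. At the start and at the end the two molecules lie together as one complex.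

The forecaster, given the drawing, the type of step and a note on the start but no number, pictured H5 passing to C3 while H4 stayed hydrogen-bonded to O1, in one uneven six-membered passage with the hydride leading and the proton arriving late. It reasoned that the electron-rich pyrrole ring made C3 less receptive and lost some of its electronic link with the carbonyl on the way to the saddle, which pushed the barrier up. The methylene carrying sulfur and the electron-poor tetrazole pulled the other way, and the mesyl group, it thought, made the hydride less eager while making the proton on N4 more acidic. The aryl group facing the benzene ring offered a little attraction at the saddle, and the two methyl groups on the pyrrole added some crowding. Starting from a hydrogen-bonded minimum, it judged the barrier modest, and with the alcohol still held to the amido nitrogen it looked for an end level with the start or slightly uphill. At the saddle it pictured the hydride still near the metal, with Ru5-H5 only slightly stretched and C3-H5 still long.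

Now the calculation. The measure is gas-phase electronic energy, from the first minimum; electronic energies were corrected by a small network taught on related steps at ωB97M-V/def2-TZVPD. It gives a 20.8 kcal/mol barrier. A single conformer and arrangement of the partners was followed, and a lower one may exist. In the arrangement computed, the aromatic ring on C3 faces the ring ligand of Ru5. The guess for the barrier, 9.5 kcal/mol, came out 11.3 kcal/mol too low. The end lies 7.4 kcal/mol above the start, which leaves a barrier of 13.4 kcal/mol for the way back. The guess of 3.0 kcal/mol for end minus start proved 4.4 kcal/mol too low.

Then the lengths. At the saddle point C3-H5 is 1.24 Å, and Ru5-H5 is 1.86 Å at the saddle. On C3-H5 at the transition state the forecaster said 1.58 Å, which is 0.34 Å too long, and the guess for Ru5-H5 at the saddle, 1.71 Å, proved 0.15 Å too short. O1-H4 is 1.29 Å at the saddle point, and at the saddle point N4-H4 reads 1.21 Å. The hydride is across at the saddle point, and what remains is the move of the proton. At the saddle point O1-C3 comes to 1.33 Å, and Ru5-N4 is 2.08 Å in the transition structure. The angle Ru5-H5-C3 measures 146° at the transition state, and the angle N4-H4-O1 is 165° at the saddle. No bond lengths are given for the start and the end, as too few were checked. A stop on the way, at an ion pair in which only the hydride has moved, is not ruled out by this method, and it would mean a second saddle point.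

OrbMol v2 imitates ωB97M-V in def2-TZVPD. The electronic energies hold no zero-point energy, while a hydrogen moves in this step. The other steps of the cycle were not calculated.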